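`[C:3](=[NH:1])=[CH2:2].C[NH:8][CH:6]=O`

In this step a methyl group and a hydrogen sit on N8, a hydrogen and a carbonyl oxygen sit on C6, two hydrogens sit on C2, and one hydrogen sits on N1: `[C:3](=[NH:1])=[CH2:2].C[NH:8][CH:6]=O>>[H]/[N:1]=[C:3](/[CH2:2][CH:6]=O)[NH:8]C`. A carbon-carbon bond forms, a carbon-nitrogen bond forms, a carbon-nitrogen bond breaks and a carbon-carbon double bond becomes a single bond: this pattern the step shares with the other members of its class, steps that start from two molecules, all from a public data set, all recomputed at one level. Membership goes by the changing bonds and by which of them share an atom, not by what else the molecules bear; the largest member has 10 non-hydrogen atoms.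

What are the two molecules? The one with the atoms C2, C3 and N1 is a ketenimine. Its central carbon C3 carries no hydrogen and has a double bond to each of its two neighbours, the methylene end C2 and the nitrogen N1. The other molecule is a formamide, with N8 as its amide nitrogen and C6 as its carbonyl carbon.

Which bonds change? Two bonds form and one breaks. The amide bond N8-C6 breaks. The methylene carbon C2 gains a new bond to the carbonyl carbon, C2-C6, and the amide nitrogen gains a new bond to the central carbon, N8-C3. C2-C3 drops to a single bond.

Which atoms make up the ring at the saddle point? C2, C3, N8 and C6 form a ring of four atoms there, and N1 lies outside it.

What is new in the product? C2 now links C3 to an aldehyde group, and C3 bears the methylamino nitrogen N8 beside N1.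

One level throughout, B3LYP-D3(BJ)/def2-SVP, geometries and harmonic frequencies included; 298.15 K, ideal gases at 1 atm each; in this class two molecules meet at the saddle point; each barrier is taken from the separated molecules. Zero-point energy, thermal enthalpy and entropy all change on the way up; the first two changes, and minus the temperature times the third, make the electronic barrier a free energy of activation. For this step the calculation gives 38.8 kcal/mol in electronic energy and 53.9 kcal/mol in free energy: its correction is +15.1 kcal/mol. Two molecules become one unit at the saddle point, so free motion turns into vibration: the entropy term alone comes to +14.1 kcal/mol. Among 210 steps of this class the correction runs from +12.6 kcal/mol to +15.5 kcal/mol in four cases of five, with +14.1 kcal/mol as its median; the step told here lies inside that range. On a further step of the class add 14.1 kcal/mol to the electronic barrier and keep a margin of 1.5 kcal/mol: that held in at least four of five counted steps. This step's own sum, 52.9 kcal/mol, misses the computed 53.9 kcal/mol by 1.0 kcal/mol: inside the margin.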